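Question: which bonds change when the two molecules of this step join, and how is its reaction energy corrected?

In the drawing `Cl[C:3]#[N+:7][N-:4]c1ccccc1.COC(=O)OC[C:9]#[CH:5]>>COC(=O)OC[c:9]1[c:3](Cl)[n:7][n:4](-c2ccccc2)[cH:5]1`, a chlorine sits on C3 and a phenyl ring on N4, while C9 carries a methylene group joined through oxygen to a methyl carbonate and C5 carries a hydrogen. The step drawn here, read from left to right, is a 1,3-dipolar cycloaddition of a nitrile imine to an alkyne.

The nitrile imine is `Cl[C:3]#[N+:7][N-:4]c1ccccc1`: a chain of three atoms, C3, N7 and N4, with a triple bond C3-N7, a formal positive charge on N7 and a formal negative charge on N4. The alkyne is `[CH:5]#[C:9]COC(=O)OC`, whose triple bond C9-C5 ends in the terminal carbon C5. The product is `COC(=O)OCc1cn(-c2ccccc2)nc1Cl`, a single molecule built on a pyrazole, a ring of five atoms with its two nitrogens adjacent.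

Two bonds form. C3-C9 joins the chlorine-bearing carbon to the alkyne carbon that carries the methylene group, and N4-C5 joins the phenyl-bearing nitrogen to the terminal alkyne carbon. No atom leaves either molecule, and no bond is gone outright. C3-N7 and C9-C5, triple on the reactant side, are double in one drawing of the product ring. The formal charges on N7 and N4 are absent from the product as drawn. The chlorine and the methylene group stand on adjacent ring carbons, and the phenyl ring and the hydrogen stand on adjacent ring atoms.

In this class two molecules become one; geometries, harmonic frequencies and energies are all computed at B3LYP-D3(BJ)/def2-SVP in the gas phase; the two reaction energies told here are taken between the separate, relaxed molecules of the two sides, as the product side's energy less the reactant side's. For this step the calculation gives a reaction energy of -118.2 kcal/mol in electronic energy and of -112.5 kcal/mol with zero-point energy: its correction is +5.7 kcal/mol. Zero-point energy is what vibrations hold even at absolute zero; where two molecules join, part of their translation and rotation turns into new vibrations, which add to the product side's zero-point energy. Taking every class together, over 22,029 computed steps in which two molecules become one, none larger than 28 non-hydrogen atoms, the median correction is +4.5 kcal/mol, four in five from +3.4 kcal/mol to +5.6 kcal/mol; for a similar step of a class not counted here: add 4.5 kcal/mol to its electronic reaction energy; margin 1.1 kcal/mol. That count is mostly of cycloadditions, though, and a whole class of any kind can lie outside its margin. Within the class, over 384 counted steps, the correction has its median at +5.8 kcal/mol; +5.3 kcal/mol to +7.0 kcal/mol holds four of five; this step lies inside that range. For a further step of the class: add 5.8 kcal/mol to its electronic reaction energy to obtain the one with zero-point energy; margin 1.2 kcal/mol, as far as that range reaches from the median; the two margins come from how far the corrections scatter; the error of the level itself is in neither. Worked on this step, the rule by the count of molecules gives -113.7 kcal/mol; computed: -112.5 kcal/mol; 1.2 kcal/mol apart, outside the count's margin of 1.1 kcal/mol. Worked with the class's median, -118.2 kcal/mol plus 5.8 kcal/mol comes to -112.4 kcal/mol, 0.1 kcal/mol from the computed -112.5 kcal/mol, inside the class's margin of 1.2 kcal/mol; here the class's rule comes nearer.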